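Look at the groups on the reacting atoms in `C[C:7]#[N+:4][N-:6][C:1](C1OCCO1)=[O:3]>>C[c:7]1[n:4][n:6][c:1](C2OCCO2)[o:3]1`. The step drawn here, read from left to right, is a ring closure of an N-acyl nitrile imine to a 1,3,4-oxadiazole. What do you find at the carbon end of the chain? C7 carries a methyl group, and its other bond is a triple bond to N4. N4 bears the formal plus charge and its neighbour N6 bears the formal minus charge; neither nitrogen carries a substituent of its own. N6 is bonded to N4 and to C1. And C1? It is a carbonyl carbon, double-bonded to O3, and its third bond runs to a dioxolane ring: a saturated ring of five atoms, three carbons and two oxygens, joined to C1 through the carbon that stands between the two ring oxygens. None of the bonds of that ring is among those that change.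

Now walk along the chain from C7: N4, N6, C1, O3. That makes five atoms, with C7 at one end and O3 at the other. Which bond has to be made? C7-O3 forms, and the chain closes. What happens to the bonds along the chain? C1-O3 drops to a single bond, N6-C1 rises to a double bond, and C7-N4 drops from the triple bond of the reactant to a double bond. What is new in the product, `C[c:7]1[n:4][n:6][c:1](C2OCCO2)[o:3]1`, is a five-membered ring of two carbons, two nitrogens and one oxygen: O3 now bridges C7 and C1, which bear the methyl group and the dioxolane ring, and both formal charges are gone.

B3LYP-D3(BJ)/def2-SVP, gas phase, for energies, geometries and harmonic frequencies alike; in this class one molecule passes through the saddle point, and both barriers count from the reactant at its lowest located minimum. Vibrations keep half a quantum each even at absolute zero: the zero-point energy; its change on the way to the saddle point goes into the barrier. In electronic energy 7.3 kcal/mol, with zero-point energy 6.8 kcal/mol: this reaction's correction comes to -0.5 kcal/mol. 97 reactions counted for the class: a median correction of -0.4 kcal/mol, four in five between -0.5 kcal/mol and -0.3 kcal/mol. Taking 0.4 kcal/mol off the electronic barrier of each of these reactions gave the one with zero-point energy to within 0.1 kcal/mol in at least four cases in five: the margin to keep. Here: 7.3 kcal/mol less 0.4 kcal/mol leaves 6.9 kcal/mol, against 6.8 kcal/mol computed: 0.1 kcal/mol apart, inside the margin.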